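`C=C/[CH:3]=[N+:8](/C)[O-:1].C1[CH:4]=[CH:5]1`

Look at the ring of five reacting atoms at the saddle point, C3, N8, O1, C5 and C4, which you meet in this reaction as drawn: `C=C/[CH:3]=[N+:8](/C)[O-:1].C1[CH:4]=[CH:5]1>>C=C[C@H:3]1[N:8](C)[O:1][C@H:5]2C[C@@H:4]12`. As drawn, from left to right, this step is a 1,3-dipolar cycloaddition of a nitrone to an alkene. What does each molecule bring? The nitrone carries three atoms into the change: C3, which bears a vinyl group and a hydrogen, is double-bonded to N8, which bears a methyl group and the formal positive charge, and N8 is single-bonded to O1, which bears the formal negative charge. The alkene is a three-membered ring, with C4 and C5 joined by the double bond and each bonded to a methylene carbon and a hydrogen. Which bonds change? C3-C4 forms and O1-C5 forms, while C3-N8 drops to a single bond and C4-C5 drops to a single bond. What is new in the product? A ring holding nitrogen and oxygen now shares C4-C5 with the three-membered ring, and both formal charges are gone. In this class two molecules meet at the saddle point; level, geometries and harmonic frequencies: B3LYP-D3(BJ)/def2-SVP; ideal gases, 298.15 K, 1 atm each; barriers count from the separated molecules. A Gibbs free energy of activation adds to the electronic barrier the changes in zero-point energy, thermal enthalpy and, times minus the temperature, entropy. This step's barrier is 5.4 kcal/mol in electronic energy and 18.7 kcal/mol in free energy: a correction of +13.3 kcal/mol. Two molecules become one unit at the saddle point, so free motion turns into vibration: the entropy term alone comes to +12.8 kcal/mol. Four in five of 318 counted steps of the class show a correction from +13.6 kcal/mol to +15.5 kcal/mol, median +14.6 kcal/mol; this step's correction lies under that range. For a further step of the class: its electronic barrier plus 14.6 kcal/mol, margin 1.0 kcal/mol: enough in at least four of five counted steps. The rule's answer for this step is 20.0 kcal/mol, the calculated barrier 18.7 kcal/mol; they part by 1.3 kcal/mol: outside the margin.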